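The ring to keep in view is the ring of five reacting atoms at the saddle point of `CC(C)[C:3]#[C:6][CH2:5][O:2][S@:7](=O)c1ccccc1>>CC(C)[C:3](=[C:6]=[CH2:5])[S@@:7](=O)(c1ccccc1)=[O:2]`: C3, C6, C5, O2 and S7. As drawn, from left to right, this step is a [2,3] rearrangement of a propargyl sulfinate to an allenyl sulfone.

Now the drawing, atom by atom. In the reactant C5 is a methylene carbon, bonded to C6 on one side and to O2 on the other. O2 is bonded to S7, and S7 also carries a phenyl group and a second oxygen. C3 bears the isopropyl group and is triple-bonded to C6. Across the arrow, one bond forms, C3-S7, and one breaks, C5-O2, so S7 ends up on C3, the carbon with the isopropyl group. C6-C5 rises to a double bond, O2-S7 rises to a double bond, and C3-C6 drops from triple to double. The product has an allene chain, C3, C6 and C5, with a methylene end at C5, and S7 now holds two oxygens.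

The saddle point and the minima on both sides were optimised at B3LYP-D3(BJ)/def2-SVP, and every other level here is a single point on those structures. How high does the saddle point stand above the reactant? What does the reaction energy come to? And how far do these numbers differ from level to level, with the structures held as they are?

Energies are given in electronic energy at B3LYP-D3(BJ)/def2-SVP in the gas phase, unless something else is named, and a barrier is counted from the reactant at its lowest located minimum. Start where the structures come from: the calculation gives a barrier of 30.4 kcal/mol at B3LYP-D3(BJ)/def2-SVP in the gas phase, in electronic energy, above the reactant at its lowest located minimum. The step as a whole comes out with a reaction energy of -2.1 kcal/mol at B3LYP-D3(BJ)/def2-SVP in the gas phase, in electronic energy, between the reactant and the product, each at its lowest located minimum.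

I take the remaining levels by name, one after another, and end on a pair that shares a name and has two basis sets. The first single point on this saddle point has a barrier of 32.9 kcal/mol at B3LYP/6-31G(d)//B3LYP-D3(BJ)/def2-SVP in the gas phase, in electronic energy, above the reactant at its lowest located minimum. For the whole step it has a reaction energy of 0.3 kcal/mol at B3LYP/6-31G(d)//B3LYP-D3(BJ)/def2-SVP in the gas phase, in electronic energy, between the reactant and the product, each at its lowest located minimum. From B3LYP-D3(BJ)/def2-SVP to B3LYP/6-31G(d)//B3LYP-D3(BJ)/def2-SVP the barrier, counted from the reactant at its lowest located minimum, rises by 2.5 kcal/mol; both barriers are in electronic energy in the gas phase.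

Next in line comes a barrier of 30.8 kcal/mol at PBE0-D3(BJ)/def2-SVP//B3LYP-D3(BJ)/def2-SVP in the gas phase, in electronic energy, above the reactant at its lowest located minimum. The whole step there comes to a reaction energy of -5.0 kcal/mol at PBE0-D3(BJ)/def2-SVP//B3LYP-D3(BJ)/def2-SVP in the gas phase, in electronic energy, between the reactant and the product, each at its lowest located minimum. From B3LYP-D3(BJ)/def2-SVP to PBE0-D3(BJ)/def2-SVP//B3LYP-D3(BJ)/def2-SVP the barrier, counted from the reactant at its lowest located minimum, moves by 0.4 kcal/mol, which counts as about the same; both barriers are in electronic energy in the gas phase.

Now the pair. Its first member has a barrier of 36.3 kcal/mol at M06-2X/6-311+G(d,p)//B3LYP-D3(BJ)/def2-SVP in the gas phase, in electronic energy, above the reactant at its lowest located minimum. Beside that stands a reaction energy of 0.4 kcal/mol at M06-2X/6-311+G(d,p)//B3LYP-D3(BJ)/def2-SVP in the gas phase, in electronic energy, between the reactant and the product, each at its lowest located minimum. From B3LYP-D3(BJ)/def2-SVP to M06-2X/6-311+G(d,p)//B3LYP-D3(BJ)/def2-SVP the barrier, counted from the reactant at its lowest located minimum, rises by 5.9 kcal/mol; both barriers are in electronic energy in the gas phase.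

And the other basis set? The calculation has a barrier of 33.1 kcal/mol at M06-2X/def2-TZVP//B3LYP-D3(BJ)/def2-SVP in the gas phase, in electronic energy, above the reactant at its lowest located minimum. For the whole step it comes to a reaction energy of -9.0 kcal/mol at M06-2X/def2-TZVP//B3LYP-D3(BJ)/def2-SVP in the gas phase, in electronic energy, between the reactant and the product, each at its lowest located minimum. From B3LYP-D3(BJ)/def2-SVP to M06-2X/def2-TZVP//B3LYP-D3(BJ)/def2-SVP the barrier, counted from the reactant at its lowest located minimum, rises by 2.7 kcal/mol; both barriers are in electronic energy in the gas phase.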